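`CC(=O)[C@@H:6]1[C:8](=O)[O:9][C:2]1=C(C)C`

An acetyl group and one hydrogen sit on C6, the one stereocentre drawn, and C6 is bonded to the carbonyl carbon C8 in the reaction `CC(=O)[C@@H:6]1[C:8](=O)[O:9][C:2]1=C(C)C>>CC(=O)[CH:6]=[C:2]=C(C)C.O=[C:8]=[O:9]`. The step drawn here, read from left to right, is a loss of carbon dioxide from a 4-alkylidene beta-lactone to an allene. The reactant `CC(=O)[C@@H:6]1[C:8](=O)[O:9][C:2]1=C(C)C` contains a four-membered ring of C6, C8, O9 and C2. C8 carries an exocyclic carbonyl oxygen and is bonded to the ring oxygen O9, while C2 carries an exocyclic double bond to a carbon that bears two methyl groups. The two products are the allene `CC(=O)[CH:6]=[C:2]=C(C)C` and carbon dioxide `O=[C:8]=[O:9]`. In the allene, C2 is the middle carbon of two adjacent double bonds, with C6 at one end and the carbon bearing the two methyl groups at the other. Carbon dioxide consists of C8, O9 and the exocyclic carbonyl oxygen of the reactant. Two opposite ring bonds, C6-C8 and O9-C2, break. The other two ring bonds are the ones that remain: C6-C2 rises to a double bond, and C8-O9 rises to a double bond. Barriers are told in electronic energy, at B3LYP-D3(BJ)/def2-SVP; the geometries are those optimised in the gas phase, and a solvent model enters by single-point energies on them; each barrier stands above the reactant at its lowest located minimum. For this step the calculation gives a barrier of 40.4 kcal/mol in the gas phase and of 39.6 kcal/mol in a conductor-like polarizable continuum model of toluene; the shift with the change of medium is -0.8 kcal/mol. With 60 steps of this class counted, the same change of medium shifts the barrier by -1.1 kcal/mol in the median, and by -1.9 kcal/mol to -0.2 kcal/mol in eight of ten; this step is one of the counted; it lies within that span. Where a further step of this class comes in, its barrier in the gas phase less 1.1 kcal/mol stands for the one in the conductor-like model of toluene, in most cases within 0.9 kcal/mol, the span's greatest distance from the median; the margin tells how well the one medium's barrier can stand in for the other's, nothing on the continuum model's accuracy; more than half of the median shift is margin here (0.9 kcal/mol of 1.1 kcal/mol): the direction carries to a further step, the size much less so. With this step's own numbers the rule reads 40.4 kcal/mol less 1.1 kcal/mol, or 39.3 kcal/mol, beside 39.6 kcal/mol computed in the conductor-like model of toluene; the two lie 0.3 kcal/mol apart, inside the margin; without the 1.1 kcal/mol of the rule the gap is 0.8 kcal/mol.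

How often such an estimate holds was counted on some computed cases of the class; for further cases it may hold less often.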